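`C/[C:3]([C:2](O)=[O:6])=[CH:7]\N`

Student: How far does the barrier of this ring closure depend on the level at which I evaluate it?

Tutor: Begin with the bonds, taken by their labels. C7-O6 forms, and it is the only new bond of the step. In the reactant `C/[C:3]([C:2](O)=[O:6])=[CH:7]\N`, C3 carries a methyl group and the acid carbon C2, and it is drawn with a double bond to C7, the carbon that holds the amino group. O6 is the carbonyl oxygen on C2. When O6 reaches across to C7, the other bonds have to be redrawn. C3-C7 drops to a single bond. C2-C3 rises to a double bond. C2-O6 drops to a single bond. The product `C[C:3]1=[C:2](O)[O:6][C@H:7]1N` is a ring of four atoms, made of one oxygen and three carbons, with the hydroxyl group still on C2 and the amino group still on C7.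

At the saddle point the reacting atoms C2, C3, C7 and O6 form a ring of four atoms. The saddle point and the minima on both sides of it were optimised at B3LYP-D3(BJ)/def2-SVP; every other level named below is a single point on those geometries.

Two things are open. How high is the climb to this saddle point? And by how much does that number differ once another level is applied to the same set of structures?

A convention comes ahead of any energy: energies are given in electronic energy at B3LYP-D3(BJ)/def2-SVP in the gas phase, unless something else is named, and a barrier is counted from the minimum at the reactant end of the path.

Take the shifts ahead of the barriers, starting from the geometry's own level. For one of the two other levels, set against B3LYP-D3(BJ)/def2-SVP, M06-2X/def2-TZVP//B3LYP-D3(BJ)/def2-SVP moves the barrier, counted from the minimum at the reactant end of the path, by 0.3 kcal/mol, which counts as about the same, both in electronic energy in the gas phase. For the remaining one, set against B3LYP-D3(BJ)/def2-SVP, ωB97M-V/def2-TZVP//B3LYP-D3(BJ)/def2-SVP lowers the barrier, counted from the minimum at the reactant end of the path, by 2.1 kcal/mol, both in electronic energy in the gas phase.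

Now the barriers themselves, with the levels in the same order: on the geometries optimised at B3LYP-D3(BJ)/def2-SVP, the saddle point's and those of the minima on both sides, the barrier in electronic energy above the minimum at the reactant end of the path in the gas phase comes to 46.9 kcal/mol at B3LYP-D3(BJ)/def2-SVP, 46.7 kcal/mol at M06-2X/def2-TZVP and 44.8 kcal/mol at ωB97M-V/def2-TZVP.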